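I start from the drawing: `Fc1cccc([C:3]#[CH:6])c1.C[B:4](Cl)[Cl:5]>>C[B:4](Cl)/[C:3](c1cccc(F)c1)=[CH:6]\[Cl:5]`. C3 carries the aryl ring, and on that ring the fluorine stands meta to the alkyne. C6 carries one hydrogen. B4 carries a methyl group and two chlorines, and Cl5 is one of the two.

Now the bonds. C3-B4 forms. C6-Cl5 forms. B4-Cl5 breaks. C3-C6 is drawn triple on the left and double on the right. As drawn, from left to right, this step is a haloboration of an alkyne, boron and the halogen adding to one side over four centres.

I have one saddle point to think about. How high is it? Above what is it counted? Does the answer move when I change the method or the surroundings? I fix my convention now. The level is ωB97M-V/def2-TZVP//B3LYP-D3(BJ)/def2-SVP in the gas phase, the energies are given in electronic energy and a barrier is counted from the separated molecules, unless something else is named.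

I take that zero as my start. There the calculation arrives at a barrier of 20.7 kcal/mol above the separated molecules, in electronic energy at ωB97M-V/def2-TZVP//B3LYP-D3(BJ)/def2-SVP in the gas phase.

The two molecules also meet in a complex on the way to the saddle point. The path has a minimum at its reactant end, and that minimum is a starting point of its own. From that minimum I get a barrier of 25.1 kcal/mol above the complex of the two partners, in electronic energy at ωB97M-V/def2-TZVP//B3LYP-D3(BJ)/def2-SVP in the gas phase.

How far apart do the two zeros lie at the level of the geometries? Counted from the complex of the two partners the barrier in electronic energy at B3LYP-D3(BJ)/def2-SVP in the gas phase is 6.5 kcal/mol higher than counted from the separated molecules. Keep basis-set superposition in mind: with a double-zeta basis, partners that sit close use each other's basis functions, so the complex and the saddle point both come out a few kcal/mol too low relative to the separated molecules.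

I turn to the method next. I keep the structures and change only the energy. What comes out? One set of structures, the saddle point and the minima on both sides as optimised at B3LYP-D3(BJ)/def2-SVP, gives a barrier in electronic energy above the separated molecules in the gas phase of 17.1 kcal/mol at B3LYP-D3(BJ)/def2-SVP, 21.1 kcal/mol at B3LYP-D3(BJ)/def2-TZVP, 19.6 kcal/mol at M06-2X/6-31G(d) and 20.7 kcal/mol at ωB97M-V/def2-TZVP.

I take the shifts one at a time, and I start with the same functional. Set against B3LYP-D3(BJ)/def2-SVP, B3LYP-D3(BJ)/def2-TZVP//B3LYP-D3(BJ)/def2-SVP raises the barrier, counted from the separated molecules, by 4.0 kcal/mol; both barriers are in electronic energy in the gas phase. Now the other functional. Set against B3LYP-D3(BJ)/def2-SVP, M06-2X/6-31G(d)//B3LYP-D3(BJ)/def2-SVP raises the barrier, counted from the separated molecules, by 2.5 kcal/mol; both barriers are in electronic energy in the gas phase.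

The surroundings come last. Does a continuum around the molecules move the barrier? I begin with one solvent and its two models. The barrier, counted from the separated molecules, falls by 1.9 kcal/mol on the way from the gas phase into a conductor-like polarizable continuum model of acetonitrile, at B3LYP-D3(BJ)/def2-SVP, in electronic energy. In its second model, the barrier, counted from the separated molecules, falls by 1.7 kcal/mol on the way from the gas phase into the SMD (solvation model based on density) continuum model of acetonitrile, at B3LYP-D3(BJ)/def2-SVP, in electronic energy. Then I go to the other solvent. The barrier, counted from the separated molecules, moves by 0.9 kcal/mol on the way from the gas phase into a conductor-like polarizable continuum model of toluene, at B3LYP-D3(BJ)/def2-SVP, in electronic energy: the two values count as about the same. In its second model, the barrier, counted from the separated molecules, moves by 0.3 kcal/mol on the way from the gas phase into the SMD (solvation model based on density) continuum model of toluene, at B3LYP-D3(BJ)/def2-SVP, in electronic energy: the two values count as about the same.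

Where does the step lead? The step shows a reaction energy that comes to -9.0 kcal/mol between the minima at the two ends of the path, in electronic energy at B3LYP-D3(BJ)/def2-SVP in the gas phase. It also shows a reaction energy that comes to -8.1 kcal/mol between the minima at the two ends of the path, in electronic energy at ωB97M-V/def2-TZVP//B3LYP-D3(BJ)/def2-SVP in the gas phase.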